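Fluorine atoms stand on the phenyl side of the axis in both cases, while the partner ring supplies the remaining neighbours. In `C1CCCN2[C@H]1[C@H]([CH2:5][n:9]1[c:7](-[c:2]3[c:4](ccc[c:3]3[F:6])[F:1])[n:8]c3c1ccc(c3)C(F)(F)F)CCC2` (molecule A), a difluorophenyl ring is attached at C2 to C7 of a benzimidazole; the benzo ring of that unit carries a trifluoromethyl group, and the substituent on N9 ends in a fused bicyclic amine. In `[CH3:12][c:13]1[c:15]([n:14](c(c(-n2nccc2)n1)=O)CC(C)C)-[c:10]1[c:17](F)ccc[c:16]1[F:11]` (molecule B), the same difluorophenyl ring is attached at C10 to C15 of a pyrazinone, which also bears a carbonyl group and a pyrazolyl group, and the substituent on N14 is an isobutyl group. In each the step is a turn about the bond that joins two aromatic rings, by way of the flat form. The phenyl half of the axis is identical in the two drawings, and the contrast lies wholly across the bond. OrbMol v2 (a neural network potential) produced the energies and structures. Around C2-C7 of molecule A, C4 bears a fluorine, C3 bears a fluorine, N9 bears a methylene carbon and N8 is bare. Of the four atoms beside the axis of molecule B, C13 bears a methyl group, N14 bears a methylene carbon, C17 bears a fluorine and C16 bears a fluorine. The benzimidazole offers ring nitrogens on both flanks, and the pyrazinone offers a ring carbon and a ring nitrogen. Each fluorine must pass one flank of the partner ring as the rings come into a common plane, and the drawings fix which groups are there to meet it.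

At the transition state C4 of molecule A faces N8 and C3 faces N9. The angle between the two ring planes of molecule A goes from about 70° before the turn to 5° at the transition state and to about 70° after the turn. On the edge where C4 of molecule A faces N8, the closest contact at the saddle point is F1···N8 at 2.50 Å. Where C3 of molecule A passes N9, the nearest approach is F6···H5 at 2.08 Å. At the transition state the torsion angle C4-C2-C7-N9 of molecule A comes to -174°. The angle C4-C2-C7 of molecule A moves from 122° through 120° in the transition structure to 122°. The potential was fitted to ωB97M-V with def2-TZVPD. The pyrazinone case follows the same sequence of points, with substituents on both flanks of the ring. In the flat form of molecule B C13 lines up with C16, and N14 with C17. At the saddle point the twist about C15-C10 of molecule B comes to 10°; it is about 70° before the turn and about 70° after the turn. On the edge where C13 of molecule B faces C16, the closest contact at the saddle point is H12···F11 at 2.35 Å.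

Barriers start from the first minimum, as gas-phase electronic energy. The calculation arrives at a barrier of 12.8 kcal/mol for molecule A and a 30.6 kcal/mol barrier for molecule B. Each barrier comes from one starting conformer only. The end minus the start of molecule A is 0.0 kcal/mol, too little to call one the lower. The end minus the start of molecule B is 0.0 kcal/mol, too little to call one the lower. Molecule A passes over a barrier 17.8 kcal/mol lower than that of molecule B. C2-C7 of molecule A goes from 1.48 Å before the turn to 1.50 Å at the saddle and to 1.48 Å after the turn. These molecules differ in more than the groups beside the axis. Among those remote groups are the trifluoromethyl group of the benzimidazole and the pyrazolyl group of the pyrazinone. Each molecule has a single located saddle point here, and others may exist.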